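The six-membered ring of `O=[N+]([O-])[c:9]1nc[cH:6][n:8][n:2]1` holds three nitrogen atoms, and its nitro group sits on C9, which stands between N2 and the unlabelled ring nitrogen. Across the ring, C6 bears hydrogen and is bonded to N8, which is in turn bonded to N2. The partner `CC(C)(C)C[C:3]#[CH:5]` is a terminal alkyne: C5 bears hydrogen, and C3 bears a methylene group, which carries a tert-butyl group. The step as drawn is `O=[N+]([O-])[c:9]1nc[cH:6][n:8][n:2]1.CC(C)(C)C[C:3]#[CH:5]>>CC(C)(C)C[c:3]1[c:9]([N+](=O)[O-])nc[cH:6][cH:5]1.[N:8]#[N:2]`. As drawn, from left to right, this step is a Diels-Alder reaction of a triazine or pyridazine with an alkyne in which dinitrogen leaves in the same kinetic step. From the saddle point the path followed at this level leads down to the aromatic ring and dinitrogen and passes the bicyclic adduct's geometry without stopping at a minimum. Two bonds form between the partners: C9-C3 joins the nitro-bearing ring carbon to the alkyne carbon with the methylene group, and C6-C5 joins the two carbons that bear hydrogen. Two bonds of the triazine ring break, C9-N2 and N8-C6, and N2 and N8 leave as `[N:8]#[N:2]`, still bonded to each other. N2-N8, a ring bond in the triazine, is the triple bond of that molecule. C3-C5, the triple bond of the alkyne, is a ring bond in `CC(C)(C)C[c:3]1[cH:5][cH:6]cn[c:9]1[N+](=O)[O-]`. New in that product is a six-membered ring whose one nitrogen atom is the unlabelled one next to C9. The nitro group and the methylene group now stand on the adjacent ring carbons C9 and C3, and hydrogen stands on C5 and C6. The two barriers told here count from the separated molecules; in this class two molecules meet at the saddle point; all at B3LYP-D3(BJ)/def2-SVP, geometries and harmonic frequencies too, as ideal gases at 298.15 K and 1 atm each. To the electronic barrier are added the changes in zero-point energy and thermal enthalpy and the entropy term, which is minus the temperature times the change in entropy. The electronic barrier of this step, 14.2 kcal/mol, becomes 28.4 kcal/mol in free energy: the correction amounts to +14.2 kcal/mol. At the saddle point the two partners travel and tumble as one body; the free motion that is lost shows in the entropy term, +13.9 kcal/mol by itself. 296 of this class's steps give a median correction of +14.1 kcal/mol; their middle four fifths span +12.9 kcal/mol to +15.4 kcal/mol; the step told here lies inside that range. With only the electronic barrier of a further step in hand: add 14.1 kcal/mol, keep 1.3 kcal/mol as margin; at least four of five counted steps lay inside. The rule's answer for this step is 28.3 kcal/mol, the calculated barrier 28.4 kcal/mol; they part by 0.1 kcal/mol: inside the margin.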